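What is the barrier of this step, and how can one saddle point carry so many different numbers?

Look first at which groups sit on the reacting atoms in `N#C[C:2]1=[CH:9][CH:4]=[CH:3]CC1.COC(=O)[C:1]#[C:8]C>>COC(=O)[C:1]1=[C:8](C)[C@@H:3]2CC[C@@:2]1(C#N)[CH:9]=[CH:4]2`. In the ring of `N#C[C:2]1=[CH:9][CH:4]=[CH:3]CC1`, C2 carries the cyano group, C9 and C4 each carry one hydrogen, and C3 carries one hydrogen and stands next to a ring methylene. In `C[C:8]#[C:1]C(=O)OC`, C1 carries the ester group and C8 carries the methyl group. The new bonds are C2-C1 and C3-C8. C9-C4 rises to a double bond, while C2-C9 and C4-C3 drop to single bonds. The triple bond C1-C8 is drawn double in the product. At the transition state the reacting atoms form a ring of six atoms.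

The step drawn here, read from left to right, is a Diels-Alder reaction with an alkyne as the dienophile.

Turning an acyl group about its bond to the alkyne carbon can give more than one saddle point, and only one of them is given here, so its barrier is not shown to be the lowest; in a check of twelve reactions of ester and ketone alkynes (b3lyp-d3bj with def2-svp, three starts each, one group turned) two or three were found, the next about as high as the lowest on ten.

A blind forecaster reasoned that the cyano group on C2 would make the diene a poorer donor. It expected the ester group to keep the alkyne active, and it expected a weakened pairing with both partners poor in electrons. It thought the stiff triple bond would have to distort more on the way to the saddle point. The methyl group on C8 was expected to add a slight further cost. It reasoned that the barrier should lie where similar pairs of cyclic diene and alkynyl ester lie. The forecaster expected a strong release of energy from the two new bonds, and it expected a greater release than with an alkene partner. It thought the cyano group on the now quaternary C2 would add little.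

One convention applies from here on: unless something else is named, barriers are counted from the separated molecules and given in electronic energy, in the gas phase, at ωB97M-V/def2-TZVP//B3LYP-D3(BJ)/def2-SVP. For this saddle point the calculation gives a barrier that comes to 21.0 kcal/mol in electronic energy above the separated molecules at ωB97M-V/def2-TZVP//B3LYP-D3(BJ)/def2-SVP in the gas phase. The blind forecast of 24.0 kcal/mol for the barrier in electronic energy above the separated molecules at ωB97M-V/def2-TZVP//B3LYP-D3(BJ)/def2-SVP in the gas phase lies 3.0 kcal/mol over the calculated value.

Now the starting point of the count. The two partners also form a complex, a minimum of its own at the reactant end of the path. The same saddle point then has a barrier that comes to 28.7 kcal/mol in electronic energy above the complex of the two partners at ωB97M-V/def2-TZVP//B3LYP-D3(BJ)/def2-SVP in the gas phase. Both zeros exist at the level of the geometries too, and there the gap has its own size. Counted from the complex of the two partners the barrier in electronic energy at B3LYP-D3(BJ)/def2-SVP in the gas phase is 10.5 kcal/mol higher than counted from the separated molecules. The depth of the complex is no sharp number here: in a double-zeta basis close partners borrow each other's basis functions, and that lowers both the complex and the transition state by a few kcal/mol against the separated molecules.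

Next, keep the geometries and change only the level. The barrier in electronic energy above the separated molecules in the gas phase, always with the saddle point and the minima on both sides as optimised at B3LYP-D3(BJ)/def2-SVP, comes to 14.3 kcal/mol at B3LYP-D3(BJ)/def2-SVP, 19.2 kcal/mol at M06-2X/6-311+G(d,p), 17.7 kcal/mol at M06-2X/6-31G(d), 23.4 kcal/mol at ωB97X-D/def2-TZVP and 21.0 kcal/mol at ωB97M-V/def2-TZVP. Each entry can also be read as a shift from the level of the geometries. Set against B3LYP-D3(BJ)/def2-SVP, M06-2X/6-31G(d)//B3LYP-D3(BJ)/def2-SVP raises the barrier, counted from the separated molecules, by 3.4 kcal/mol; both barriers are in electronic energy in the gas phase. In the same way, set against B3LYP-D3(BJ)/def2-SVP, M06-2X/6-311+G(d,p)//B3LYP-D3(BJ)/def2-SVP raises the barrier, counted from the separated molecules, by 4.9 kcal/mol; both barriers are in electronic energy in the gas phase. Likewise, set against B3LYP-D3(BJ)/def2-SVP, ωB97X-D/def2-TZVP//B3LYP-D3(BJ)/def2-SVP raises the barrier, counted from the separated molecules, by 9.1 kcal/mol; both barriers are in electronic energy in the gas phase.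

The other end of the path remains. The step shows a reaction energy that comes to -49.2 kcal/mol in electronic energy between the separate, relaxed molecules of the two sides at ωB97M-V/def2-TZVP//B3LYP-D3(BJ)/def2-SVP in the gas phase. The blind forecast of -34.0 kcal/mol for the reaction energy in electronic energy between the separate, relaxed molecules of the two sides at ωB97M-V/def2-TZVP//B3LYP-D3(BJ)/def2-SVP in the gas phase lies 15.2 kcal/mol over the calculated value. The path has a reaction energy that comes to -40.7 kcal/mol in electronic energy between the minima at the two ends of the path at ωB97M-V/def2-TZVP//B3LYP-D3(BJ)/def2-SVP in the gas phase. The calculation gives a reaction energy that comes to -36.3 kcal/mol in electronic energy between the minima at the two ends of the path at B3LYP-D3(BJ)/def2-SVP in the gas phase.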